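How far along its path does the saddle point of this step lie, and does the step go with its class?

Let us begin at the reactant end of the path, where every bond still stands as drawn, and read the whole step from its structures: `CC(=O)[C:4]1=[CH:1][CH2:2][N:5]=[N:8][CH2:7]1>>CC(=O)[C:4]([CH:1]=[CH2:2])=[CH2:7].[N:5]#[N:8]`.

As drawn, from left to right, this step is a retro-Diels-Alder loss of dinitrogen from a 3,6-dihydropyridazine to a diene.

Take the molecule on the left and walk round its ring by the labels: C4, C1, C2, N5, N8, C7, and back to C4. That makes a six-membered ring of four carbons and two nitrogens. The ring holds two double bonds, one between C1 and C4 and one between N5 and N8. C1 carries one hydrogen. C2 and C7 are methylene groups, and each of them is bonded to a ring nitrogen. Neither nitrogen carries a hydrogen or any other group.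

The one substituent on the ring is an acetyl group, and it stands on C4. Its carbonyl carbon is bonded directly to C4, so the carbonyl group sits next to the carbon-carbon double bond of the ring. Counting along the ring, C7 is one bond away from C4, while C2 is two bonds away, through C1.

Now for the changes. Two bonds break, C2-N5 and C7-N8, and each joins a methylene carbon to a nitrogen. With these two gone, the ring is open and the two nitrogens leave the carbon skeleton as a pair. N8-N5 rises to a triple bond, which gives dinitrogen, `N#N`. In the carbon chain, C2-C1 rises to a double bond. C4-C7 also rises to a double bond. C1-C4 drops to a single bond.

What remains is the diene `[CH2:2]=[CH:1][C:4](=[CH2:7])C(C)=O`. Its chain runs C2, C1, C4, C7, with methylene groups at both ends. C1 keeps its hydrogen, and the acetyl group stays on C4, an inner carbon of the chain. The carbon-oxygen double bond of the acetyl group stands unchanged on both sides of the reaction.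

So the question for the path concerns the two breaking bonds: how much of their change has taken place at the saddle point.

Energies are electronic, at B3LYP-D3(BJ)/def2-SVP in the gas phase, counted from the minimum at the reactant end of the path; how far a bond has come means the share made of its change in Wiberg bond order between the path's two ends.

8.5 kcal/mol up to the saddle point, -31.2 kcal/mol from end to end of the path.

At the saddle point C2-N5 measures 1.89 Å (bond order 0.55) and C7-N8 measures 1.76 Å (bond order 0.64).

On the mean the two breaking bonds have come 38% of their way at the saddle point; the 272 steps of its class computed alike show a median of 38%, eight of ten between 35% and 41%: this step lies inside that span.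

Of these steps the half with a reaction energy of -31.5 kcal/mol or under has its saddle points at a median of 38%, the other half at 39%: in this class the two halves do not part clearly; this step is of the less downhill half.

From class to class: of the 67 classes computed alike, the third whose median reaction energies are the most downhill (-108.7 kcal/mol to -36.2 kcal/mol) has its classes' saddle points at a median of 25%, the middle third 38%, the third at the uphill end (-15.5 kcal/mol to +29.5 kcal/mol) 49%; this step's class, at -31.5 kcal/mol, is of the middle third; for related steps textbooks know this direction, the more downhill the earlier the saddle point, as the Hammond postulate. For steps of this kind the more reliable ωB97M-V/def2-TZVP puts the reaction energy about 5 kcal/mol lower than B3LYP-D3(BJ)/def2-SVP does, which would make it about -36 kcal/mol for this step. At ωB97M-V/def2-TZVP the median reaction energy for this step's class would be about -36 kcal/mol in place of -31.5 kcal/mol.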